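What did the forecaster have to go on? The drawn structures, the list of bonds that change, and the kind of energy asked for; no geometry and no energy. The reaction is `O[CH:4]=[O:8].C/[CH:1]=[C:6](/C)N>>C[CH:1]1[O:8][CH:4](O)[C:6]1(C)N`, and partner A is `C/[CH:1]=[C:6](/C)N`, which bears C1 and C6, and partner B is `[O:8]=[CH:4]O`, which bears C4 and O8. As drawn, the amino group and a methyl group stand on C6, and a methyl group stands on C1. C4 bears the hydroxyl group. C6-C4 forms and C1-O8 forms, so an oxetane ring closes. In the same step C6-C1 drops to a single bond, and C4-O8 drops to a single bond.

The forecaster reasoned that closing a ring of four atoms from two double bonds should be intrinsically difficult. It reasoned that the nitrogen lone pair would push density onto C1, the carbon remote from nitrogen. The natural partner of C1 would then be C4, the forecaster argued, whereas this path asks C1 to bond to O8. The forecaster concluded that neither new bond could draw on the amino group. The forecaster therefore expected both bonds to move in near unison toward a late transition state, above a high barrier. Carbon-carbon contacts at such a point should be somewhat longer than carbon-oxygen ones, the forecaster thought, so it expected C6-C4 to be the longer of the two.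

What has to be known before anything else? Whether the saddle point is a proper one and how the path through it looks. The optimised structure has a single imaginary frequency of 936i cm-1, the reacting atoms form a ring of four atoms there, and the path has a single stage.

How long is the carbon-carbon contact? The saddle point shows C6-C4 measuring 1.82 Å at the transition state. On this length, the forecast of 2.15 Å for C6-C4 is 0.33 Å longer than the calculated value. For reference, the same bond ends as C6-C4 measuring 1.57 Å at the product end of the path.

And the carbon-oxygen contact? The geometry has C1-O8 measuring 2.13 Å at the transition state. The forecast of 2.00 Å for C1-O8 is 0.13 Å shorter than the calculated value and counts as a hit. But the guess that C6-C4 would be the longer of the two contacts does not hold: it is the shorter. In the ring as closed one finds C1-O8 measuring 1.44 Å at the product end of the path.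

Lengths of unlike bonds are awkward to set side by side, and a common scale is needed; by bond order is meant the Wiberg bond order in the IAO basis, by charge the IAO charge, at B3LYP-D3(BJ)/def2-SVP. On that scale the bond order of C6-C4 at the transition state, 0.54, is larger than that of C1-O8, 0.29. Counted against the product, C6-C4 has covered 58% of the way to its product bond order at the transition state, while C1-O8 has covered 31% of the way to its product bond order. The two bonds are thus further from unison than the forecaster expected, with C6-C4 ahead. The motion across the saddle point can be asked the same thing: C6-C4 makes up 61% of the stretching of the two forming bonds in the imaginary mode. What of the two old double bonds? They stand at a bond order of 1.19 for C6-C1 at the transition state and a bond order of 1.23 for C4-O8.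

Does charge move between the molecules? In the calculation partner A has given up 0.34 e of charge at the transition state. Atom by atom, the carbon remote from nitrogen goes from C1 with a charge of -0.24 e at the reactant end of the path to C1 with a charge of 0.10 e at the transition state. The carbonyl oxygen goes from O8 with a charge of -0.45 e at the reactant end of the path to O8 with a charge of -0.63 e at the transition state.

Where on the way from reactants to product does all this place the saddle point? On average the two forming bonds stand at 45% of their change in bond order. As to its position, the blind forecast that the transition state would be late does not hold: the transition state is central.

Now the energies, and a convention must come with them: unless something else is named, an energy here is an electronic energy at ωB97M-V/def2-TZVP on geometries from B3LYP-D3(BJ)/def2-SVP in the gas phase, and a barrier is counted from the complex of the two partners. What does it cost to bend each molecule into its shape at the saddle point? The electronic distortion energy of partner A at B3LYP-D3(BJ)/def2-SVP in the gas phase, 16.3 kcal/mol, is smaller than that of partner B, 27.2 kcal/mol. Between the bent molecules the computation finds an electronic interaction energy of 14.6 kcal/mol between the two distorted partners at the transition state at B3LYP-D3(BJ)/def2-SVP in the gas phase. What lies at the other end? The oxetane comes with a reaction energy of 11.9 kcal/mol in electronic energy between the minima at the two ends of the path at ωB97M-V/def2-TZVP//B3LYP-D3(BJ)/def2-SVP in the gas phase.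

How high, then, is the climb, and does the answer hang on the functional? One check is a barrier in electronic energy above the complex of the two partners at M06-2X/def2-TZVP//B3LYP-D3(BJ)/def2-SVP in the gas phase that comes to 65.3 kcal/mol. The value to be judged is a barrier in electronic energy above the complex of the two partners at ωB97M-V/def2-TZVP//B3LYP-D3(BJ)/def2-SVP in the gas phase that comes to 63.0 kcal/mol. Regarding the height, the blind forecast of 40.0 kcal/mol for the barrier in electronic energy above the complex of the two partners at ωB97M-V/def2-TZVP//B3LYP-D3(BJ)/def2-SVP in the gas phase lies 23.0 kcal/mol under the calculated value.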